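I start with the bonds in `CCO[C:9]1=[CH:2][C:4](=O)[CH2:7]1>>CCO[C:9]([CH:2]=[C:4]=O)=[CH2:7]`. C4-C7 breaks. That is the one bond lost, and no new bond forms. C4-C2 rises to a double bond. C9-C7 rises to a double bond. C2-C9 drops to a single bond. As drawn, from left to right, this step is an electrocyclic ring opening of a cyclobutenone to a vinylketene.

Now the atoms. The reactant `CCO[C:9]1=[CH:2][C:4](=O)[CH2:7]1` has a ring of four atoms, all carbon. I go round it: C9, C2, C4, C7. C9 carries the ethoxy group. C4 carries the carbonyl oxygen. C2 bears one hydrogen, and C7 is a methylene. C7 is joined to C4 in the ring, so the break opens it. I write the product out as `[CH2:7]=[C:9]([CH:2]=[C:4]=O)OCC`. C7 is a terminal methylene on C9, C2 links C9 to C4, and C4 holds its oxygen by a double bond. The ethoxy group stays on C9.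

That gives me my questions. How long is the breaking bond at the saddle point? How far has it gone, and where do the other ring bonds stand? Which end of the breaking bond collects electrons? How high is the climb, and where does the step end?

Charges are IAO charges and bond orders are Wiberg bond orders in the IAO basis, at B3LYP-D3(BJ)/def2-SVP.

I take the length. The calculation has C4-C7 measuring 1.57 Å at the reactant end of the path and C4-C7 measuring 2.15 Å at the transition state. The path has a single stage. Now the bond orders. The breaking bond shows a C4-C7 bond order of 0.40 at the transition state. C4-C7 has made 58% of its change in bond order. The other ring bonds stand at a C4-C2 bond order of 1.38, a C9-C7 bond order of 1.31 and a C2-C9 bond order of 1.27. I can place the saddle point on the path: the transition state is central.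

Next, the two ends of the breaking bond. I look at the carbonyl carbon. The calculation places a charge of 0.38 e on C4 at the reactant end of the path and a charge of 0.41 e on C4 at the transition state. I look at the methylene carbon. Here the computed values are a charge of -0.31 e on C7 at the reactant end of the path and a charge of -0.42 e on C7 at the transition state.

Only the energies remain. The level is ωB97M-V/def2-TZVP//B3LYP-D3(BJ)/def2-SVP in the gas phase, the energies are given in electronic energy and a barrier is counted from the reactant at its lowest located minimum, unless something else is named. The ring opening has a 27.2 kcal/mol barrier at ωB97M-V/def2-TZVP//B3LYP-D3(BJ)/def2-SVP in the gas phase, in electronic energy, above the reactant at its lowest located minimum. The step ends with a 2.6 kcal/mol reaction energy at ωB97M-V/def2-TZVP//B3LYP-D3(BJ)/def2-SVP in the gas phase, in electronic energy, between the reactant and the product, each at its lowest located minimum.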